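What does the step `C[N-:9][N+:8]#[C:4]c1ccc([N+](=O)[O-])cc1.Br[C:2]#[CH:1]>>C[n:9]1[n:8][c:4](-c2ccc([N+](=O)[O-])cc2)[c:2](Br)[cH:1]1` do to its bonds, and what does the calculation give for its barrier and for the barrier of a next step of its class?

In `C[N-:9][N+:8]#[C:4]c1ccc([N+](=O)[O-])cc1`, the carbon C4 bears a phenyl ring with a nitro group para to it and is triply bonded to N8. N8 carries the formal positive charge. Its neighbour N9 carries the formal negative charge and a methyl group. In `[CH:1]#[C:2]Br`, the reacting carbons are joined by a triple bond: C2 bears the bromine atom and C1 bears a hydrogen atom.

The step drawn here, read from left to right, is a 1,3-dipolar cycloaddition of a nitrile imine to an alkyne.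

The nitrile imine supplies the chain of C4, N8 and N9, and the alkyne supplies C2 and C1. Two bonds form, C4-C2 and N9-C1: each end of the chain takes one alkyne carbon. C4-N8, triple in the nitrile imine, stands as a ring bond in the product, and C2-C1, triple in the alkyne, does too. The product `C[n:9]1[cH:1][c:2](Br)[c:4](-c2ccc([N+](=O)[O-])cc2)[n:8]1` holds a new five-membered ring of two nitrogen atoms and three carbon atoms. In that ring the bromine-bearing C2 is bonded to the aryl-bearing C4, the hydrogen-bearing C1 is bonded to the methyl-bearing N9, and N8 and N9 carry no formal charge.

Barriers from the separated molecules, in electronic energy, in the gas phase, on geometries optimised at B3LYP-D3(BJ)/def2-SVP.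

4.1 kcal/mol at B3LYP-D3(BJ)/def2-SVP, 5.9 kcal/mol at B3LYP-D3(BJ)/def2-TZVP: this step's barrier moves by +1.8 kcal/mol between the two.

In its class, 112 steps computed alike, the same change comes to +2.5 kcal/mol in the median and to between +2.0 kcal/mol and +3.6 kcal/mol in eight of ten: this step lies under the lower end of that span.

For a next step of this class computed alike, add the class's median to its barrier at B3LYP-D3(BJ)/def2-SVP and allow 1.1 kcal/mol either way for the barrier at B3LYP-D3(BJ)/def2-TZVP: the sum lay that near in eight of ten or more of the steps counted.

With nothing added this step's barriers at B3LYP-D3(BJ)/def2-SVP and at B3LYP-D3(BJ)/def2-TZVP lie 1.8 kcal/mol apart; with the median added the sum reads 6.6 kcal/mol and misses by 0.7 kcal/mol: within the allowance; the allowance is the longer of the span's two sides from the median, so a step beyond the end nearer the median can still lie within the allowance.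

This step is itself among the 112 steps counted.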